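`C[Si](C)(C)/[CH:1]=[CH:5]/[CH2:4][B:8](Cl)Cl>>C[Si](C)(C)[C@H:1]([CH:5]=[CH2:4])[B:8](Cl)Cl` is the trimethylsilyl member and `Cl[B:8](Cl)[CH2:4]/[CH:5]=[CH:1]/c1cccnc1>>Cl[B:8](Cl)[C@H:1](c1cccnc1)[CH:5]=[CH2:4]` is the 3-pyridyl member.

The two reactions shown share their class: either one, taken from left to right as drawn, is a 1,3-borotropic shift of an allylboron compound.

Both reactions share one frame: a chain of three carbons, C4, C5 and C1, plus a boron, B8, that carries two chlorines. On the left-hand side, in either member, B8 is bonded to the methylene carbon C4, and C5 and C1 are the two carbons of an internal double bond. On the right-hand side, B8 is bonded to C1, and C5 and C4 make up a terminal double bond ending in a methylene group. C1 is now a stereocentre, drawn as one configuration.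

The bond changes are the same for both members. The B8-C1 bond is new on the right-hand side, and the B8-C4 bond is gone. C5-C1 drops to a single bond, and C4-C5 rises to a double bond.

The one group that changes from member to member stands on C1. It is a trimethylsilyl group bonded through silicon in the trimethylsilyl member, and a pyridine ring in the 3-pyridyl member, bonded through a ring carbon with one ring carbon between it and the nitrogen. On the left-hand side, that group sits on an atom whose bonds change, two bonds away from C4. On the right-hand side it is on C1 still, and B8 is bonded to that same carbon.

Neither kind of energy has structures of its own: structures and harmonic frequencies are those of B3LYP-D3(BJ)/def2-SVP; the level B3LYP-D3(BJ)/def2-SVP and the gas phase are common to the four reaction energies; reaction energies are ranked with their signs, the more negative being the lower, and not ranked at 1.0 kcal/mol or less apart; a reaction energy is, for both members, the difference between the reactant and the product, each at its lowest located minimum, left-hand side subtracted from right-hand side; in the zero-point-corrected energy each molecule's electronic energy is raised by the zero-point energy of its harmonic vibrations.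

In electronic energy the reaction energy of the trimethylsilyl member is -5.6 kcal/mol and that of the 3-pyridyl member 6.2 kcal/mol: a difference of 11.8 kcal/mol, and the trimethylsilyl member lies lower.

Taken in the zero-point-corrected energy, the reaction energy is -5.4 kcal/mol in the trimethylsilyl member's case and 5.9 kcal/mol in the 3-pyridyl member's; the trimethylsilyl member's reaction energy is the lower of the two, by 11.3 kcal/mol.

Run the 3-pyridyl member's reaction forwards and the trimethylsilyl member's backwards, on paper: the energy of that exchange is the 3-pyridyl member's reaction energy less the trimethylsilyl member's.

As the kind of energy changes, the trimethylsilyl member's reaction energy shifts by +0.2 kcal/mol, the 3-pyridyl member's by -0.3 kcal/mol; the difference between the two changes by 0.5 kcal/mol, from +11.8 kcal/mol to +11.3 kcal/mol.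

For 88 pairs from 89 reactions of the class, the median sizes are 0.2 kcal/mol for the shift of a reaction energy and 0.4 kcal/mol for the change of a difference; in eight pairs out of ten the change stays at 0.6 kcal/mol or less; a lower member can be named in electronic energy in 69 pairs: in the zero-point-corrected energy the same member is lower in 69, the other in none, and the call is too close in none; that count includes this pair.

If a further pair from the class is to be judged, the difference in electronic energy serves as the estimate in the zero-point-corrected energy, to within 0.6 kcal/mol eight times out of ten; of the 69 ranked pairs the ranking survives in 69; single reaction energies are shifted no more than differences in this class: 0.2 kcal/mol against 0.4 kcal/mol in the median; whether the harmonic treatment is right in itself, these counts do not say.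

Carried over unchanged, this pair's difference would be off by 0.5 kcal/mol, within the 0.6 kcal/mol allowed; in electronic energy as in the zero-point-corrected energy, the lower reaction energy belongs to the trimethylsilyl member.

How often such an estimate holds was counted on some computed cases of the class; for further cases it may hold less often.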